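`C/[C:7](C1OCCO1)=[S+:5]\[O-:2].FC(F)(F)[C:6]#[CH:3]`

Take one group and swap it: that is the single change in front of you today. The group on C7 is 1,3-dioxolan-2-yl in one member and 4-chlorophenyl in the other, and every other atom stays as drawn. Write both reactions out, the first as `C/[C:7](C1OCCO1)=[S+:5]\[O-:2].FC(F)(F)[C:6]#[CH:3]>>C[C@@:7]1(C2OCCO2)[S:5][O:2][CH:3]=[C:6]1C(F)(F)F` and the second as `C/[C:7](c1ccc(Cl)cc1)=[S+:5]\[O-:2].FC(F)(F)[C:6]#[CH:3]>>C[C@@:7]1(c2ccc(Cl)cc2)[S:5][O:2][CH:3]=[C:6]1C(F)(F)F`.

What can you read off before any calculation? In each member C7 carries a methyl group and the varied group, and it is double-bonded to S5. S5 has a formal plus charge, and the O2 attached to it has a formal minus charge. The alkyne brings C3, which bears hydrogen, and C6, which bears the trifluoromethyl group. Now follow the atoms into the product. C7-C6 forms, O2-C3 forms, and a ring of five atoms closes through C7, S5, O2, C3 and C6. C7-S5 drops to a single bond, and C6-C3 drops to a double bond.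

Where does that leave the varied group? It sits directly on C7, an atom that gains a bond. That opens several questions for you. How high is the barrier in each member? How far has each new bond come at the transition state? How evenly do the two bonds form? Where does each step end?

Start with the energies, and with their convention: energies are given in electronic energy at ωB97M-V/def2-TZVP//B3LYP-D3(BJ)/def2-SVP in the gas phase, unless something else is named, and a barrier is counted from the separated molecules. What does the swap do to the barrier? Going from the 1,3-dioxolan-2-yl member to the 4-chlorophenyl member lowers the barrier in electronic energy above the separated molecules at ωB97M-V/def2-TZVP//B3LYP-D3(BJ)/def2-SVP in the gas phase by 2.7 kcal/mol, from 19.8 kcal/mol to 17.1 kcal/mol.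

Now look inside each transition state, and keep your eye on C7, the atom carrying the group. By bond order is meant the Wiberg bond order in the IAO basis, at B3LYP-D3(BJ)/def2-SVP. How far has C7-C6 come in each member, and how far has O2-C3? The two members are about the same in the mean share of their change in bond order that the two forming bonds have made, the share of its change in bond order that C7-C6 has made and the share of its change in bond order that O2-C3 has made, all at the transition state. Where on the path do these saddle points stand? The transition state is early in both members.

Take the 1,3-dioxolan-2-yl member on its own for a moment. Which of its two new bonds has come further? O2-C3 and C7-C6 are about equally far along at the transition state of the 1,3-dioxolan-2-yl member. And how evenly do the bonds form across the pair? The synchronicity at the transition state of the 4-chlorophenyl member, 0.87, is smaller than that at the transition state of the 1,3-dioxolan-2-yl member, 0.94.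

Next, go to the end of the step, the closed ring with its new C7-C6 and O2-C3. How do the two members compare there? The reaction energy in electronic energy between the separate, relaxed molecules of the two sides at ωB97M-V/def2-TZVP//B3LYP-D3(BJ)/def2-SVP in the gas phase for the 1,3-dioxolan-2-yl member, -60.2 kcal/mol, is lower than that for the 4-chlorophenyl member, -54.4 kcal/mol.

One more pair of barriers remains for you to set beside the first. The barrier in electronic energy above the separated molecules at B3LYP-D3(BJ)/def2-SVP in the gas phase for the 4-chlorophenyl member, 6.5 kcal/mol, is lower than that for the 1,3-dioxolan-2-yl member, 8.7 kcal/mol.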